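Begin with the groups on the reacting atoms in `C1C[N+:3]([O-:5])=[CH:2]C1.C/[N:7]=[CH:9]/CC(F)(F)F>>C[N:7]1[O:5][N:3]2CCC[C@@H:2]2[C@@H:9]1CC(F)(F)F`. In the nitrone `C1C[N+:3]([O-:5])=[CH:2]C1`, O5 is bonded to N3 and carries the negative formal charge, N3 carries the positive one, and N3 is double-bonded to C2. C2 is a ring carbon with one hydrogen and a ring methylene group as its other neighbours. N3 also has a ring methylene group beside it, so both atoms of this double bond lie in the ring. In the imine `C/[N:7]=[CH:9]/CC(F)(F)F`, N7 carries a methyl group and is double-bonded to C9. C9 carries one hydrogen and a methylene group, and that methylene group bears the trifluoromethyl group. Neither N7 nor C9 lies in a ring.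

The step drawn here, read from left to right, is a 1,3-dipolar cycloaddition of a nitrone to an imine. This way round is one of two ways in which these two partners could add; calculation alone does not settle which way such partners take in an experiment.

Reading across to `C[N:7]1[O:5][N:3]2CCC[C@@H:2]2[C@@H:9]1CC(F)(F)F`, two bonds form, C2-C9 and O5-N7. C2-N3 drops to a single bond, and C9-N7 drops to a single bond as well. A new ring closes through N7, O5, N3, C2 and C9, and it shares C2-N3 with the ring of the nitrone. N7 keeps its methyl group, and C9 keeps its methylene group with the trifluoromethyl group. C2 and C9 are both stereocentres in the drawn product, each still with one hydrogen.

Unless something else is named, barriers are counted from the complex of the two partners and given in electronic energy, in the gas phase, at B3LYP-D3(BJ)/def2-SVP. Here the bond orders are of Wiberg's kind, in the IAO basis. Along the path the bonds change in one stage.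

How far apart are C2 and C9, and O5 and N7, on the climb? Once 24% of the stretch of the path in which the bonds change lies behind, the electronic energy at B3LYP-D3(BJ)/def2-SVP in the gas phase has come to 15.3 kcal/mol above the complex of the two partners; C2-C9 measures 2.42 Å (bond order 0.12), O5-N7 measures 2.40 Å (0.09).

Where does the transition state lie? The transition state comes at 60% of the stretch of the path in which the bonds change.

And how far have the bond changes come there? Judged by how far the bond changes have come at the transition state, 51% on average (under 40% early, over 60% late), the transition state is central; the per cent of the stretch says where it lies on the way, which is another measure. The transition state of this path is exo.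

How high does the transition state stand? The climb to it comes out as a 26.8 kcal/mol barrier at B3LYP-D3(BJ)/def2-SVP in the gas phase, in electronic energy, above the complex of the two partners. Beside it stands a 30.1 kcal/mol barrier at ωB97M-V/def2-TZVP//B3LYP-D3(BJ)/def2-SVP in the gas phase, in electronic energy, above the complex of the two partners.

On the other side of the transition state, what do C2-C9 and O5-N7 measure? Once 75% of the stretch of the path in which the bonds change lies behind, the electronic energy at B3LYP-D3(BJ)/def2-SVP in the gas phase has come to 24.4 kcal/mol above the complex of the two partners; C2-C9 measures 1.70 Å (bond order 0.80), O5-N7 measures 1.94 Å (0.55). The path goes on beyond the point at 75% of that stretch: the energy there is still 10.5 kcal/mol above the minimum at the product end of the path. The step comes with a 13.9 kcal/mol reaction energy at B3LYP-D3(BJ)/def2-SVP in the gas phase, in electronic energy, between the minima at the two ends of the path.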